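The forecaster's first question on seeing the structures would be which end of one molecule should meet which end of the other. The drawing runs `COC(=O)[C:3]#[N+:6][N-:9]C.CCOC[C:4]#[CH:7]>>CCOC[c:4]1[c:3](C(=O)OC)[n:6][n:9](C)[cH:7]1`. As drawn, from left to right, this step is a 1,3-dipolar cycloaddition of a nitrile imine to an alkyne. Partner A is `C[N-:9][N+:6]#[C:3]C(=O)OC`, which bears C3, N6 and N9, and partner B is `[CH:7]#[C:4]COCC`, which bears C4 and C7.

C3 carries the ester group and N9 carries a methyl group. C4 carries the ethoxymethyl group and C7 carries a hydrogen. C3-C4 and N9-C7 form, and a five-membered ring closes in the product.

The forecaster reasoned that the ester group made C3 the electrophilic end of the dipole. It expected C3-C4 to be clearly more advanced than N9-C7 at the transition state. Both distances should stay long relative to the final ring bonds. Both partners should stay close to their separated forms, so the transition state should lie early on the path. For the barrier, the forecaster judged the filled orbital of the alkyne to be concentrated on C7. It reasoned that joining C3 to the substituted C4 would work against that orbital matching and should add to the cost. The forecaster reasoned that the reactivity of the dipole should pull the other way.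

What has to be known before any of this can be tested? A sceptic starts with the separated molecules and asks what each has to offer the other. Partner A has the HOMO of partner A at -6.5 eV at B3LYP-D3(BJ)/def2-SVP and the LUMO of partner A at -1.3 eV at B3LYP-D3(BJ)/def2-SVP. Partner B has the HOMO of partner B at -7.3 eV at B3LYP-D3(BJ)/def2-SVP and the LUMO of partner B at 0.6 eV at B3LYP-D3(BJ)/def2-SVP. Which pairing of filled and empty orbitals is the closer one? The gap from the HOMO of partner A to the LUMO of partner B at B3LYP-D3(BJ)/def2-SVP, 7.2 eV, is larger than the gap from the HOMO of partner B to the LUMO of partner A at B3LYP-D3(BJ)/def2-SVP, 6.0 eV.

Energies come next, and each needs a stated footing. For every figure that comes, unless something else is named, barriers are counted from the complex of the two partners and given in enthalpy, in the gas phase, at PBE0-D3(BJ)/def2-TZVP//B3LYP-D3(BJ)/def2-SVP. What does the whole step amount to? From one end of the path to the other the calculation has a reaction energy of -111.0 kcal/mol in enthalpy between the minima at the two ends of the path at PBE0-D3(BJ)/def2-TZVP//B3LYP-D3(BJ)/def2-SVP in the gas phase. Does the surrounding medium move the climb to the saddle point? At B3LYP-D3(BJ)/def2-SVP, in electronic energy, the SMD (solvation model based on density) continuum model of acetonitrile in place of the gas phase moves the barrier, counted from the complex of the two partners, by 0.2 kcal/mol: the two values count as about the same. At B3LYP-D3(BJ)/def2-SVP, in electronic energy, the SMD (solvation model based on density) continuum model of toluene in place of the gas phase moves the barrier, counted from the complex of the two partners, by 0.0 kcal/mol: the two values count as about the same. How much then hangs on the choice of functional and basis set, and how high is the climb itself? Level after level on the same structures (the saddle point and the minima on both sides, from B3LYP-D3(BJ)/def2-SVP), the barrier in enthalpy above the complex of the two partners in the gas phase reads 10.1 kcal/mol at B3LYP-D3(BJ)/def2-SVP, 13.3 kcal/mol at M06-2X/def2-TZVP, 9.3 kcal/mol at PBE0-D3(BJ)/def2-SVP, 11.6 kcal/mol at ωB97M-V/def2-TZVP and 9.5 kcal/mol at PBE0-D3(BJ)/def2-TZVP. The blind forecast of 15.0 kcal/mol for the barrier in enthalpy above the complex of the two partners at PBE0-D3(BJ)/def2-TZVP//B3LYP-D3(BJ)/def2-SVP in the gas phase turned out 5.5 kcal/mol too high.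

A height says nothing about the shape of the saddle point, so the geometry has to be asked about separately. What separates the two carbons that must join? The optimised structure has a C3-C4 distance of 2.36 Å at the transition state. The forecast of 2.20 Å for C3-C4 turned out 0.16 Å too short. And the nitrogen and carbon at the other side of the ring? Here the structure has an N9-C7 distance of 2.42 Å. The forecast of 2.55 Å for N9-C7 turned out 0.13 Å too long, which counts as a hit. A distance needs a yardstick, and the ring supplies one: the computed product has a C3-C4 distance of 1.43 Å at the product end of the path and an N9-C7 distance of 1.37 Å.

Distances still leave open how much bonding is present. For that question, the charges are IAO charges and the bond orders are of Wiberg's kind, in the IAO basis, at B3LYP-D3(BJ)/def2-SVP. The bond order of C3-C4 at the transition state, 0.21, and that of N9-C7, 0.18, are about the same. Among the bonds already drawn in the partners, the saddle point has a bond order of 1.55 for N6-N9 at the transition state, a bond order of 1.98 for C3-N6 and a bond order of 2.64 for C4-C7. Has charge passed from one partner to the other at this point? The calculation assigns a net charge of 0.02 e on partner A at the transition state and a net charge of -0.02 e on partner B at the transition state.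

One question remains: how far along the path does the saddle point stand? C3-C4 has made 16% of its change in bond order at the transition state, and N9-C7 has made 14% of its change in bond order. On average the two forming bonds stand at 15% of their change in bond order. C3-C4 and N9-C7 are about equally far along at the transition state, with a synchronicity of 0.93 at the transition state. The two bonds are thus more evenly advanced than in the forecast, which put C3-C4 clearly ahead. The path has a single stage. The blind forecast that the transition state would be early holds: the transition state is early.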